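Let us put the step on the board: `C/[CH:7]=[CH:1]/[CH:4]=[CH2:5].FC(F)(F)c1cccc([CH:6]=[O:2])c1>>C[C@H:7]1[CH:1]=[CH:4][CH2:5][O:2][C@H:6]1c1cccc(C(F)(F)F)c1`.

Two bonds have to form, C7-C6 and C5-O2. The drawing also shifts the double bonds. C6-O2 drops to a single bond, C7-C1 drops to a single bond, C4-C5 drops to a single bond, and C1-C4 rises to a double bond. Let us see what hangs on these atoms. C7 carries the methyl group, C6 carries the benzene ring with its trifluoromethyl group, and C5 is a methylene end.

The step drawn here, read from left to right, is a hetero-Diels-Alder reaction of a diene with a heterodienophile.

In the product, C7, C1, C4, C5, O2 and C6 make up a six-membered ring. At the saddle point the reacting atoms form a ring of six atoms, and the transition state is endo. We have that saddle point and the minima on both sides of it as optimised at B3LYP-D3(BJ)/def2-SVP in the gas phase. Every other level on our board is a single point on those geometries.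

Now the questions. How high is the barrier on these structures? How far does that number differ from level to level? And what reaction energy does each level give?

Before we write down any energy, we fix the convention: unless the sentence names something else, read every energy as electronic energy at B3LYP-D3(BJ)/def2-SVP in the gas phase and every barrier as measured from the separated molecules.

We open the list with the geometry's own level, where the calculation has a 19.1 kcal/mol barrier at B3LYP-D3(BJ)/def2-SVP in the gas phase, in electronic energy, above the separated molecules. Beside it we write a reaction energy of -21.5 kcal/mol at B3LYP-D3(BJ)/def2-SVP in the gas phase, in electronic energy, between the separate, relaxed molecules of the two sides.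

Let us take one basis set after another, keeping the functional and changing the basis set. Our next line on the board carries a 23.1 kcal/mol barrier at B3LYP-D3(BJ)/def2-TZVP//B3LYP-D3(BJ)/def2-SVP in the gas phase, in electronic energy, above the separated molecules. Next to that entry goes a reaction energy of -14.9 kcal/mol at B3LYP-D3(BJ)/def2-TZVP//B3LYP-D3(BJ)/def2-SVP in the gas phase, in electronic energy, between the separate, relaxed molecules of the two sides. In electronic energy in the gas phase, the change from B3LYP-D3(BJ)/def2-SVP to B3LYP-D3(BJ)/def2-TZVP//B3LYP-D3(BJ)/def2-SVP raises the barrier, counted from the separated molecules, by 4.0 kcal/mol.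

Now we hold that basis set and change the functional. This line of the list has a 26.1 kcal/mol barrier at ωB97X-D/def2-TZVP//B3LYP-D3(BJ)/def2-SVP in the gas phase, in electronic energy, above the separated molecules. We add a reaction energy of -21.9 kcal/mol at ωB97X-D/def2-TZVP//B3LYP-D3(BJ)/def2-SVP in the gas phase, in electronic energy, between the separate, relaxed molecules of the two sides. In electronic energy in the gas phase, the change from B3LYP-D3(BJ)/def2-SVP to ωB97X-D/def2-TZVP//B3LYP-D3(BJ)/def2-SVP raises the barrier, counted from the separated molecules, by 7.0 kcal/mol.

One level remains, and both halves of its name differ from those of the geometry's level. The calculation here arrives at a 29.9 kcal/mol barrier at B3LYP/6-31G(d)//B3LYP-D3(BJ)/def2-SVP in the gas phase, in electronic energy, above the separated molecules. The last entry in our column of reaction energies is a reaction energy of -12.4 kcal/mol at B3LYP/6-31G(d)//B3LYP-D3(BJ)/def2-SVP in the gas phase, in electronic energy, between the separate, relaxed molecules of the two sides. In electronic energy in the gas phase, the change from B3LYP-D3(BJ)/def2-SVP to B3LYP/6-31G(d)//B3LYP-D3(BJ)/def2-SVP raises the barrier, counted from the separated molecules, by 10.8 kcal/mol.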